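Let us start with what is on the board: `C=[C:9](C)[CH3:3].N[NH2:1]>>C=[C:9](C)[NH:1]N.[CH4:3]`. C9 is an alkene carbon. It carries a methylene end through its double bond, one methyl group that stays where it is, and the methyl group C3, which departs. N1 is one nitrogen of hydrazine: it bears the second nitrogen, one hydrogen that it keeps, and the hydrogen H1, which it gives up. Neither partner contains a ring. Comparing the two sides, we see that C9-N1 forms and C3-H1 forms, while C3-C9 breaks and N1-H1 breaks. The two products are `C=[C:9](C)[NH:1]N` and `[CH4:3]`, so the departing methyl group leaves as methane. The reacting atoms C3, C9, N1 and H1 form a ring of four atoms at the transition state.

What should we look for on this path? The forecaster reasoned that a strong, nonpolar carbon-carbon bond would have to break with nothing on either partner to help. It thought C9 would be somewhat electron rich and would offer the nitrogen no inviting site. The methyl group was thought to be a poor leaving fragment. It expected a barrier in the range of an unassisted exchange of bonds at carbon. The forecaster judged that the bonds made and the bonds lost would roughly balance, so that the transition state should sit midway. It expected H1 to begin moving toward C3 before the carbon-carbon bond gave way, since the methyl group would have to acquire the hydrogen to become a viable fragment. The forecaster concluded that the path would run in two stages, with the engagement of nitrogen and hydrogen and then the late scission of C3-C9.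

Now we walk along the path, and two conventions go on the board. Energies are given in electronic energy at B3LYP-D3(BJ)/def2-SVP in the gas phase, unless something else is named, and a barrier is counted from the complex of the two partners. The bond orders are of Wiberg's kind, in the IAO basis.

We write the four bonds side by side, each with its length and its bond order. At 1% of the stretch of the path in which the bonds change the electronic energy at B3LYP-D3(BJ)/def2-SVP in the gas phase is 26.7 kcal/mol above the complex of the two partners, with C3-H1 at 2.85 Å (bond order 0.00), C9-N1 at 2.06 Å (0.20), N1-H1 at 1.03 Å (0.91), C3-C9 at 1.52 Å (1.01).

Where does the transition state lie? The transition state comes at 70% of the stretch of the path in which the bonds change. We read the same four bonds there. At 70% of the stretch of the path in which the bonds change the electronic energy at B3LYP-D3(BJ)/def2-SVP in the gas phase is 81.0 kcal/mol above the complex of the two partners, with C3-H1 at 1.95 Å (bond order 0.11), C9-N1 at 1.49 Å (0.90), N1-H1 at 1.06 Å (0.74), C3-C9 at 2.32 Å (0.31).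

The point at 70% of that stretch is not the path's end: its energy stands 85.3 kcal/mol above the minimum at the product end of the path. The calculation finds a reaction energy of -4.3 kcal/mol in electronic energy between the minima at the two ends of the path at B3LYP-D3(BJ)/def2-SVP in the gas phase.

What barrier does the step carry? The calculation gives an 81.0 kcal/mol barrier in electronic energy above the complex of the two partners at B3LYP-D3(BJ)/def2-SVP in the gas phase. Next to it stands an 86.3 kcal/mol barrier in electronic energy above the complex of the two partners at ωB97M-V/def2-TZVP//B3LYP-D3(BJ)/def2-SVP in the gas phase. On the height of the saddle, the blind forecast of 72.0 kcal/mol for the barrier in electronic energy above the complex of the two partners at B3LYP-D3(BJ)/def2-SVP in the gas phase was 9.0 kcal/mol too low.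

We go back to the saddle and compare the bonds there. At the transition state, N1-H1 is less advanced than C9-N1. C3-C9 is further along than N1-H1 at the transition state. The blind forecast that the transition state would be central holds: judged by how far the bond changes have come, the transition state is central.

Where along the stretch does each bond reach its midpoint? For the two bonds at C9, C9-N1 is half changed at 23% of the stretch of the path in which the bonds change, and C3-C9 is half changed at 58% of that stretch. For the two bonds to H1, N1-H1 is half changed at 77% of that stretch, and C3-H1 is half changed at 79% of that stretch.

And do the four bonds change together or one after the other? Along the path C3-C9 lags behind C9-N1, and along the path C3-C9 changes before N1-H1. Along the path N1-H1 and C3-H1 change together. Turning to the sequence at C3, the blind forecast that C3-H1 would change before C3-C9 along the path does not hold: along the path C3-H1 lags behind C3-C9. As for the shape of the path, the forecast that the path would run in two stages does not hold: along the path the bonds change in one stage.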